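`Fc1ccc([C:1]#[N+:7][O-:4])cc1.C[C:6]#[C:3]CO`

Two bonds have to be made: C1-C6 forms and O4-C3 forms. The partners are `[O-][N+]#Cc1ccc(F)cc1` and `CC#CCO`, and the product is `Cc1c(-c2ccc(F)cc2)noc1CO`, whose new ring as drawn holds five atoms. At the transition state the reacting atoms form a ring of five as well. No bond is drawn as broken. How high is the barrier of this step? And which of the several numbers that carry that name is meant?

Before any energy can be quoted, its convention has to be known: the level is ωB97M-V/def2-TZVP//B3LYP-D3(BJ)/def2-SVP in the gas phase and the energies are given in electronic energy, unless something else is named; a barrier is counted from the separated molecules. On that convention the saddle point stands at a barrier of 13.4 kcal/mol in electronic energy above the separated molecules at ωB97M-V/def2-TZVP//B3LYP-D3(BJ)/def2-SVP in the gas phase.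

What does the vibrational ground state do to this number? With it included, the calculation finds a barrier of 14.5 kcal/mol in electronic energy with zero-point energy above the separated molecules at ωB97M-V/def2-TZVP//B3LYP-D3(BJ)/def2-SVP in the gas phase. What comes with the thermal terms? The result is a barrier of 13.8 kcal/mol in enthalpy above the separated molecules at ωB97M-V/def2-TZVP//B3LYP-D3(BJ)/def2-SVP in the gas phase.

The free energy of activation is the difference in free energy between the transition state and the starting point from which the count is made. For this step it comes out as a barrier of 27.7 kcal/mol in free energy (harmonic, 1 atm) above the separated molecules at ωB97M-V/def2-TZVP//B3LYP-D3(BJ)/def2-SVP in the gas phase. How does that step look at the level of the geometry? There, going from electronic energy to free energy (harmonic, 1 atm) at B3LYP-D3(BJ)/def2-SVP in the gas phase raises the barrier, counted from the separated molecules, by 14.3 kcal/mol.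

How are the soft vibrations handled? With the other treatment the computed value is a barrier of 28.0 kcal/mol in free energy (low modes after Grimme, 1 atm) above the separated molecules at ωB97M-V/def2-TZVP//B3LYP-D3(BJ)/def2-SVP in the gas phase. Which standard state is meant? Changing it leads to a barrier of 25.8 kcal/mol in free energy (harmonic, 1 M) above the separated molecules at ωB97M-V/def2-TZVP//B3LYP-D3(BJ)/def2-SVP in the gas phase. With both changes made, the step shows a barrier of 26.1 kcal/mol in free energy (low modes after Grimme, 1 M) above the separated molecules at ωB97M-V/def2-TZVP//B3LYP-D3(BJ)/def2-SVP in the gas phase.

One question is still open: from where is the count made? The two molecules form a complex ahead of the saddle point, and that complex is a second starting point. Taken from it, the same saddle point has a barrier of 22.3 kcal/mol in electronic energy above the complex of the two partners at ωB97M-V/def2-TZVP//B3LYP-D3(BJ)/def2-SVP in the gas phase. In free energy the optimised structures yield a barrier of 23.9 kcal/mol in free energy (harmonic, 1 atm) above the complex of the two partners at ωB97M-V/def2-TZVP//B3LYP-D3(BJ)/def2-SVP in the gas phase. How far apart do the two zeros lie at the level of the geometry? Here counted from the complex of the two partners the barrier in electronic energy at B3LYP-D3(BJ)/def2-SVP in the gas phase is 12.4 kcal/mol higher than counted from the separated molecules. One caution: in a basis of this size each partner borrows the other's basis functions once the two are close, which lowers the complex and the transition state by a few kcal/mol against the separated molecules (basis-set superposition).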